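How high is the barrier of this step, and which of its many numbers deserves the name?

Take the structures as drawn: `CO[c:2]1[cH:5][cH:4]o[cH:3]1.Fc1cc(F)cc([CH:6]=[O:8])c1>>CO[C:2]1=[CH:5][C@@H:4]2O[C@H:3]1[C@H:6](c1cc(F)cc(F)c1)[O:8]2`. In the furan `CO[c:2]1[cH:5][cH:4]o[cH:3]1` the methoxy group stands on C2, next to C3, and the ring oxygen joins C3 to C4. In the aldehyde `[O:8]=[CH:6]c1cc(F)cc(F)c1` C6 carries the difluorophenyl ring and is double-bonded to O8. Two bonds form, C3-C6 and C4-O8, while C2-C5 rises to a double bond and C6-O8 drops to a single bond.

The step drawn here, read from left to right, is a hetero-Diels-Alder reaction of a diene with a heterodienophile.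

The transition state is endo, with the reacting atoms in a ring of six atoms.

From these structures one would expect a reluctant diene, since the furan should have to give up its delocalization on the way up. The forecaster thought the carbonyl group a poor partner because of its strong pi bond. The methoxy group should help by making the ends of the diene more nucleophilic, and the two fluorine atoms should help by making C6 more electrophilic. The forecaster judged neither effect strong enough to make the step easy. For the overall energy, the forecaster reasoned that two new single bonds would replace two pi bonds. The lost delocalization and the cost of the bicyclic framework would eat into that gain. The step should still end downhill.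

Before any energy, one convention: unless the sentence names something else, read every energy as electronic energy at ωB97M-V/def2-TZVP on geometries from B3LYP-D3(BJ)/def2-SVP in the gas phase and every barrier as measured from the separated molecules. The calculation gives this step a 16.2 kcal/mol barrier above the separated molecules, in electronic energy at ωB97M-V/def2-TZVP//B3LYP-D3(BJ)/def2-SVP in the gas phase.

The blind forecast of 27.0 kcal/mol for the barrier in electronic energy above the separated molecules at ωB97M-V/def2-TZVP//B3LYP-D3(BJ)/def2-SVP in the gas phase lies 10.8 kcal/mol over the calculated value.

That is the bare electronic energy, and each further kind of energy gives the same saddle point another number. Zero-point energy turns it into a 17.7 kcal/mol barrier above the separated molecules, in electronic energy with zero-point energy at ωB97M-V/def2-TZVP//B3LYP-D3(BJ)/def2-SVP in the gas phase. Enthalpy gives a 17.0 kcal/mol barrier above the separated molecules, in enthalpy at ωB97M-V/def2-TZVP//B3LYP-D3(BJ)/def2-SVP in the gas phase.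

The free energy of activation is the free-energy difference between the transition state and the starting molecules, the quantity on which a rate depends.

The harmonic treatment gives a 31.4 kcal/mol barrier above the separated molecules, in free energy (harmonic, 1 atm) at ωB97M-V/def2-TZVP//B3LYP-D3(BJ)/def2-SVP in the gas phase. The low modes after Grimme give a 32.4 kcal/mol barrier above the separated molecules, in free energy (low modes after Grimme, 1 atm) at ωB97M-V/def2-TZVP//B3LYP-D3(BJ)/def2-SVP in the gas phase. A change of standard state brings a 29.5 kcal/mol barrier above the separated molecules, in free energy (harmonic, 1 M) at ωB97M-V/def2-TZVP//B3LYP-D3(BJ)/def2-SVP in the gas phase. The same standard state with the low modes after Grimme brings a 30.5 kcal/mol barrier above the separated molecules, in free energy (low modes after Grimme, 1 M) at ωB97M-V/def2-TZVP//B3LYP-D3(BJ)/def2-SVP in the gas phase.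

Now move the zero. The two partners can rest in a complex, and that minimum at the reactant end of the path is a starting point of its own. From there the calculation arrives at a 21.3 kcal/mol barrier above the complex of the two partners, in electronic energy at ωB97M-V/def2-TZVP//B3LYP-D3(BJ)/def2-SVP in the gas phase. The free-energy count from that minimum comes to a 23.7 kcal/mol barrier above the complex of the two partners, in free energy (low modes after Grimme, 1 M) at ωB97M-V/def2-TZVP//B3LYP-D3(BJ)/def2-SVP in the gas phase.

Last, where does the step lead?

The step has a reaction energy that comes to -4.6 kcal/mol between the separate, relaxed molecules of the two sides, in electronic energy at ωB97M-V/def2-TZVP//B3LYP-D3(BJ)/def2-SVP in the gas phase.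

The blind forecast of -4.0 kcal/mol for the reaction energy in electronic energy between the separate, relaxed molecules of the two sides at ωB97M-V/def2-TZVP//B3LYP-D3(BJ)/def2-SVP in the gas phase lies 0.6 kcal/mol over the calculated value and counts as a hit.

The path has a reaction energy that comes to 0.5 kcal/mol between the minima at the two ends of the path, in electronic energy at ωB97M-V/def2-TZVP//B3LYP-D3(BJ)/def2-SVP in the gas phase.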